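Look first at what you can read off the drawings. Two furans, `Br[c:2]1[cH:8][cH:9]o[cH:3]1` and `N#C[c:2]1[cH:8][cH:9]o[cH:3]1`, meet one partner, `CC(=O)/[CH:1]=[CH:7]/Cl`, and in each case two bonds form: C9-C1 and C3-C7. What sits on those atoms? C1 bears the acetyl group and C7 bears the chlorine. The one group that varies stands on C2, an atom that forms no new bond but lies right next to C3: a bromine in the bromo member, a cyano group in the cyano member.

What would you expect from that alone? The forecaster reasoned that the cyano group would drain density out of the furan, most strongly at C3. C3 would have to reach C7, and that terminus would be the most depleted one. Bromine should withdraw only mildly, and it should give some density back through its lone pairs. The forecaster concluded that the bromo member would have the lower barrier, and it guessed a size for the gap.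

Energies are given in electronic energy at ωB97M-V/def2-TZVP//B3LYP-D3(BJ)/def2-SVP in the gas phase, unless something else is named, and a barrier is counted from the separated molecules. The blind forecast that the bromo member would have the lower barrier holds: the barrier in electronic energy above the separated molecules at ωB97M-V/def2-TZVP//B3LYP-D3(BJ)/def2-SVP in the gas phase for the bromo member, 18.1 kcal/mol, is lower than that for the cyano member, 21.2 kcal/mol. As for the size of the gap, the blind forecast of 2.5 kcal/mol for the gap by which the bromo member would lie below the other, both barriers taken in electronic energy above the separated molecules at ωB97M-V/def2-TZVP//B3LYP-D3(BJ)/def2-SVP in the gas phase, came out 0.6 kcal/mol too small, which counts as a hit. Read from one member to the other, the barrier in electronic energy above the separated molecules at ωB97M-V/def2-TZVP//B3LYP-D3(BJ)/def2-SVP in the gas phase of the cyano member lies 3.1 kcal/mol above that of the bromo member.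

Now, where should you look at the transition state? Begin beside the varied group, at the new bond C3-C7. In the optimised structures, C3-C7 at the transition state of the bromo member, 1.91 Å, is longer than that bond at the transition state of the cyano member, 1.87 Å. Then take the other new bond, C9-C1: here the calculation finds that C9-C1 at the transition state of the cyano member, 2.49 Å, is longer than that bond at the transition state of the bromo member, 2.45 Å.

How do the two bonds stand within each member? By bond order is meant the Wiberg bond order in the IAO basis, at B3LYP-D3(BJ)/def2-SVP. For the bromo member, at the transition state of the bromo member, C9-C1 is less advanced than C3-C7. Turning to the cyano member, C3-C7 is further along than C9-C1 at the transition state of the cyano member. Set side by side, the two members are about the same in the mean share of their change in bond order that the two forming bonds have made and the synchronicity, all at the transition state. And the position along the path? The transition state is central in both members.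

Where does the step end? The reaction energy in electronic energy between the separate, relaxed molecules of the two sides at ωB97M-V/def2-TZVP//B3LYP-D3(BJ)/def2-SVP in the gas phase for the cyano member, -13.5 kcal/mol, is higher than that for the bromo member, -15.9 kcal/mol.

And the barriers at the level of the geometries? The barrier in electronic energy above the separated molecules at B3LYP-D3(BJ)/def2-SVP in the gas phase for the cyano member, 16.3 kcal/mol, is higher than that for the bromo member, 14.1 kcal/mol.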